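Which bonds have to be made and broken in `C/[C:6](=[CH:9]/[C:4](C1OCCO1)=[O:5])[O:1][SiH:2](C)C>>C[C:6](/[CH:9]=[C:4](/C1OCCO1)[O:5][SiH:2](C)C)=[O:1]`? O5-Si2 has to form and O1-Si2 has to break. As drawn, from left to right, this step is a 1,5-shift of a silyl group between the two oxygens of a silyl enol ether of a 1,3-dicarbonyl compound.

Let us take the reactant atom by atom. Si2 carries one hydrogen and two methyl groups, and here it is bonded to O1. What is O1 attached to? To C6, which also bears a methyl group and stands in a carbon-carbon double bond to C9. C9 carries one hydrogen, and its other neighbour is C4. At C4 you find the carbonyl oxygen O5 and a five-membered ring of three carbons and two oxygens, joined to C4 through the ring carbon that stands between the two ring oxygens. That ring lies outside the set of bonds that change, and so do the methyl groups and the hydrogen on silicon.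

How do the other four bonds respond? Look at the chain of three carbons, C6, C9 and C4, that links the two oxygens. C4-C9 rises to a double bond and C6-O1 rises to a double bond, while O5-C4 drops to a single bond and C9-C6 drops to a single bond. What is new in the product? C6 now bears the carbonyl oxygen O1 beside its methyl group, and C4 bears O5 beside the five-membered ring, with Si2 and its three substituents now on O5 and a new double bond between C4 and C9.

The geometries come from B3LYP-D3(BJ)/def2-SVP; the barriers, electronic energies in the gas phase, count from the reactant at its lowest located minimum. The barrier of this step: 6.1 kcal/mol at B3LYP-D3(BJ)/def2-SVP; 7.1 kcal/mol at B3LYP-D3(BJ)/def2-TZVP; the move, +1.0 kcal/mol. The class's own record, 100 steps computed alike: a median move of +0.7 kcal/mol, eight of ten from +0.2 kcal/mol to +1.4 kcal/mol: this step lies inside that span. A next step of this class computed alike: its barrier at B3LYP-D3(BJ)/def2-SVP plus the class's median, give or take 0.7 kcal/mol, is what to expect at B3LYP-D3(BJ)/def2-TZVP: it held in eight of ten or more of these steps. For this step the sum is 6.8 kcal/mol and the barrier at B3LYP-D3(BJ)/def2-TZVP 7.1 kcal/mol: 0.3 kcal/mol apart, within the allowance; taken as it is, the barrier at B3LYP-D3(BJ)/def2-SVP misses that at B3LYP-D3(BJ)/def2-TZVP by 1.0 kcal/mol; this step is one of the 100 steps counted.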